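In `C[CH:1]=[N+:2]=[N-:8].C/[N:5]=[CH:9]/CCC#N>>C[C@@H:1]1[N:2]=[N:8][N:5](C)[C@H:9]1CCC#N`, a methyl group and a hydrogen sit on C1, the carbon end of the diazo compound `C[CH:1]=[N+:2]=[N-:8]`, and a methyl group sits on N5 of the imine `C/[N:5]=[CH:9]/CCC#N`, whose C9 bears a hydrogen and a two-carbon chain ending in a cyano group. As drawn, from left to right, this step is a 1,3-dipolar cycloaddition of a diazo compound to an imine. The diazo compound is drawn as a chain of three atoms, C1, N2 and N8, linked by two double bonds. N2 carries a formal positive charge and the terminal N8 a formal negative charge. The imine carries no formal charges, and its reacting unit is the double bond between C9 and N5. The cyano group stands two methylene groups away from C9, and its carbon-nitrogen triple bond is drawn unchanged on both sides of the reaction. Two bonds must form, each joining an end of the diazo chain to an end of the imine double bond. C1-C9 forms between the two carbon ends. N8-N5 forms between the terminal nitrogen of the diazo compound and the imine nitrogen. C1-N2 drops to a single bond, and C9-N5 drops to a single bond. N2 and N8 are joined by a double bond in both drawn structures. What is new in the product is a five-membered ring closed by the two new bonds, and it carries no formal charges. C1 and C9, with their methyl group and chain, are now neighbouring stereocentres as drawn, and N5 bears its methyl group beside two ring bonds. Counted from the separated molecules: electronic energies, gas phase, geometries from B3LYP-D3(BJ)/def2-SVP throughout. The barrier of this step: 14.1 kcal/mol at B3LYP-D3(BJ)/def2-SVP; 15.8 kcal/mol at B3LYP-D3(BJ)/def2-TZVP; the move, +1.7 kcal/mol. For that change the class's median is +3.2 kcal/mol over 46 steps computed alike; eight of ten lie between +2.3 kcal/mol and +4.9 kcal/mol; this step lies under the lower end of that span. In eight of ten or more of these steps the class's median, added to the barrier at B3LYP-D3(BJ)/def2-SVP, gave the barrier at B3LYP-D3(BJ)/def2-TZVP to within 1.7 kcal/mol: on a next step of the class computed alike allow for that much. On this step itself 14.1 kcal/mol with the median added gives 17.3 kcal/mol, 1.5 kcal/mol from the 15.8 kcal/mol at B3LYP-D3(BJ)/def2-TZVP: within that allowance; the allowance is the longer of the span's two sides, so a step beyond the span's nearer end can still lie within the allowance; without the median added the miss is 1.7 kcal/mol; this step is one of the 46 steps counted.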